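The five-membered ring of `Br[c:7]1o[cH:1][cH:9][cH:2]1` carries a bromine atom on C7, next to the ring oxygen, while the other carbon beside the oxygen, C1, bears only hydrogen. In the alkene `C/[CH:4]=[CH:6]\C#N` a methyl group sits on C4 and a cyano group on C6, both on one side of the double bond. The two ends of each partner are therefore unlike, and a ring can close in two orientations. In the meta paths the new bonds are C7-C4 and C1-C6, which puts the methyl-bearing carbon beside the bromine-bearing one, as in `C[C@@H:4]1[C@:7]2(Br)O[C@@H:1]([CH:9]=[CH:2]2)[C@@H:6]1C#N`. In the ortho paths C7-C6 and C1-C4 form, and the carbon with the cyano group becomes the neighbour of C7, as in `C[C@@H:4]1[C@@H:1]2O[C@@:7](Br)([CH:2]=[CH:9]2)[C@@H:6]1C#N`. Each orientation exists in an exo and an endo variant, which gives four paths from the same two molecules. In all four the reacting atoms form a ring of six atoms at the transition state, C2-C9 rises to a double bond, and the bond between C4 and C6 drops to a single bond.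

From the structures alone, the forecaster reasoned that the unsubstituted end of the furan and the methyl-bearing carbon of the alkene should carry the largest frontier orbital coefficients. It reasoned that joining these two ends should place the ortho pairing below the meta pairing. The forecaster argued that bringing the methyl-bearing carbon up to the bromine-bearing one would add a further penalty to the meta paths. For the second choice, the forecaster thought that the endo approach would win only a weak attraction for the cyano group and would charge a price for the methyl group. It therefore expected exo below endo within each pairing, with a gap that should be small.

As a convention for what comes next, barriers are counted from the separated molecules; unless something else is named they are given in electronic energy, in the gas phase, at ωB97M-V/def2-TZVP//B3LYP-D3(BJ)/def2-SVP. On the order of the four barriers, the blind forecast that the barriers would rise in the order the exo ortho path, the endo ortho path, the exo meta path and the endo meta path does not hold: in rising order of the barrier in electronic energy above the separated molecules at ωB97M-V/def2-TZVP//B3LYP-D3(BJ)/def2-SVP in the gas phase: the endo meta path, 19.7 kcal/mol, and the endo ortho path, 20.5 kcal/mol, about the same; the exo meta path, 22.5 kcal/mol, and the exo ortho path, 22.7 kcal/mol, about the same. For the two endo paths, the barrier in electronic energy above the separated molecules at ωB97M-V/def2-TZVP//B3LYP-D3(BJ)/def2-SVP in the gas phase of the endo ortho path and that of the endo meta path lie 0.8 kcal/mol apart, which counts as about the same, and the endo meta path and the endo ortho path lie too close to name a winner. Across the orientations and approaches, the barrier in electronic energy above the separated molecules at ωB97M-V/def2-TZVP//B3LYP-D3(BJ)/def2-SVP in the gas phase of the exo ortho path lies 3.0 kcal/mol above that of the endo meta path.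

What distinguishes the transition states is best asked of the two forming bonds. Here by bond order is meant the Wiberg bond order in the IAO basis, by charge the IAO charge, at B3LYP-D3(BJ)/def2-SVP. In the calculation, the transition state is central in all four paths. On the exo meta path, C7-C4 has made 51% of its change in bond order at the transition state of the exo meta path, and C1-C6 has made 42% of its change in bond order. On the exo ortho path, C7-C6 has made 33% of its change in bond order at the transition state of the exo ortho path, and C1-C4 has made 56% of its change in bond order; accordingly at the transition state of the exo ortho path, C1-C4 is further along than C7-C6. On the endo ortho path, C7-C6 has made 35% of its change in bond order at the transition state of the endo ortho path, and C1-C4 has made 54% of its change in bond order. On the endo meta path, C7-C4 has made 51% of its change in bond order at the transition state of the endo meta path, and C1-C6 has made 39% of its change in bond order.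

The four adducts differ in where the substituents end up, and their energies can be set side by side: in rising order of the reaction energy in electronic energy between the separate, relaxed molecules of the two sides at ωB97M-V/def2-TZVP//B3LYP-D3(BJ)/def2-SVP in the gas phase: the endo meta path, -15.6 kcal/mol; the endo ortho path, -14.4 kcal/mol, and the exo meta path, -13.6 kcal/mol, about the same; the exo ortho path, -12.5 kcal/mol. Does the reaction energy go along with the barrier here? Among the four paths, in every pair that differs in both, the lower barrier in electronic energy above the separated molecules at ωB97M-V/def2-TZVP//B3LYP-D3(BJ)/def2-SVP in the gas phase goes with the lower reaction energy between the separate, relaxed molecules of the two sides; in one further pair the barrier differs though the reaction energy does not.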